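Look first at what sits on the reacting atoms. The diazo partner is `CC(C)(C)OC(=O)[CH:6]=[N+:5]=[N-:3]`: C6 carries a hydrogen and the tert-butyl ester group, and N5 and N3 run out from it as the diazo unit. The alkyne is `FC[C:4]#[CH:1]`: C1 is the terminal carbon with its hydrogen, and C4 carries the fluoromethyl group. The two ends of the diazo unit meet the two ends of the triple bond, so a ring of five atoms closes, and it can close two ways.

In the substituted carbon at nitrogen path, drawn `CC(C)(C)OC(=O)[CH:6]=[N+:5]=[N-:3].FC[C:4]#[CH:1]>>CC(C)(C)OC(=O)[C@@H:6]1[N:5]=[N:3][C:4](CF)=[CH:1]1`, C6-C1 and N3-C4 form, giving `CC(C)(C)OC(=O)[C@H:6]1[CH:1]=[C:4](CF)[N:3]=[N:5]1`, where C4 and its fluoromethyl group stand next to N3. In the substituted carbon at carbon path, drawn `CC(C)(C)OC(=O)[CH:6]=[N+:5]=[N-:3].FC[C:4]#[CH:1]>>CC(C)(C)OC(=O)[C@H:6]1[N:5]=[N:3][CH:1]=[C:4]1CF`, C6-C4 and N3-C1 form, giving `CC(C)(C)OC(=O)[C@H:6]1[N:5]=[N:3][CH:1]=[C:4]1CF`, where C4 stands next to C6 and its ester group. In both paths C6-N5 drops to a single bond and the triple bond between C1 and C4 drops to a double bond.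

The forecaster reasoned that C6 would be the nucleophilic end of the diazo unit. The forecaster thought that the fluoromethyl group would pull electron density mainly from C1. It reasoned that C1 would therefore be the better site for attack by C6. The forecaster argued that bonding C6 to C4 would force the ester group and the fluoromethyl group close to each other as the ring closed. It judged that the other path would leave the ester group facing only the hydrogen on C1. The forecaster expected that the substituted carbon at nitrogen path would have the lower barrier, and it guessed a figure for the gap.

Energies are given in electronic energy at ωB97M-V/def2-TZVP//B3LYP-D3(BJ)/def2-SVP in the gas phase and a barrier is counted from the separated molecules, unless something else is named. The blind forecast that the substituted carbon at nitrogen path would have the lower barrier holds: the barrier in electronic energy above the separated molecules at ωB97M-V/def2-TZVP//B3LYP-D3(BJ)/def2-SVP in the gas phase on the substituted carbon at carbon path, 17.1 kcal/mol, is higher than that on the substituted carbon at nitrogen path, 15.8 kcal/mol. As for the size of the gap, the barrier in electronic energy above the separated molecules at ωB97M-V/def2-TZVP//B3LYP-D3(BJ)/def2-SVP in the gas phase of the substituted carbon at nitrogen path lies 1.3 kcal/mol below that of the substituted carbon at carbon path, and the substituted carbon at nitrogen path is favoured over the substituted carbon at carbon path, of the paths computed. The blind forecast of 2.5 kcal/mol for the gap by which the substituted carbon at nitrogen path would lie below the other, both barriers taken in electronic energy above the separated molecules at ωB97M-V/def2-TZVP//B3LYP-D3(BJ)/def2-SVP in the gas phase, came out 1.2 kcal/mol too large, which counts as a hit.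

What separates the two transition states? The bond orders are of Wiberg's kind, in the IAO basis and the charges are IAO charges, at B3LYP-D3(BJ)/def2-SVP. In both, the reacting atoms form a ring of five atoms and the ester group is s-trans. The transition state is early in both paths, and the two paths are about the same in the mean share of their change in bond order that the two forming bonds have made and the charge on C6, all at the transition state. The difference shows up in the balance between the two forming bonds: the synchronicity at the transition state of the substituted carbon at carbon path, 1.00, is larger than that at the transition state of the substituted carbon at nitrogen path, 0.83. At the transition state of the substituted carbon at carbon path, C6-C4 and N3-C1 are about equally far along. At the terminal nitrogen of the diazo unit, the charge on N3 at the transition state of the substituted carbon at nitrogen path, -0.07 e, is more negative than that at the transition state of the substituted carbon at carbon path, -0.04 e.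

At the end of each path stand the two rings drawn above, and the reaction energy in electronic energy between the separate, relaxed molecules of the two sides at ωB97M-V/def2-TZVP//B3LYP-D3(BJ)/def2-SVP in the gas phase on the substituted carbon at carbon path, -50.6 kcal/mol, and that on the substituted carbon at nitrogen path, -50.6 kcal/mol, are about the same. Back at the transition states, now with the method that supplied the geometries, the barrier in electronic energy above the separated molecules at B3LYP-D3(BJ)/def2-SVP in the gas phase on the substituted carbon at carbon path, 12.9 kcal/mol, and that on the substituted carbon at nitrogen path, 12.2 kcal/mol, are about the same.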